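As drawn, the reaction `[H]/N=[CH:7]/[CH:2](NC)[CH2:4][O:3]C>>CN[CH:2]=[CH2:4].[H]/N=[CH:7]/[O:3]C` begins at one open-chain molecule: C2 bears a methylamino group, one hydrogen, the imine carbon C7 and the methylene carbon C4, and C4 bears O3, the oxygen of a methoxy group. The steps of one class all share one pattern of changing bonds between the same elements; in this step a carbon-oxygen bond forms, a carbon-carbon bond breaks, a carbon-oxygen bond breaks and a carbon-carbon single bond becomes a double bond; the members are steps that start from one molecule, taken from two public data sets and computed anew. Membership goes by the changing bonds and by which of them share an atom, not by what else the molecule bears; the largest member has 10 non-hydrogen atoms. The reactant is at once an imine, a secondary amine and an ether. C7 carries one hydrogen and a double bond to a nitrogen that bears a hydrogen of its own; the amine nitrogen on C2 carries a methyl group and a hydrogen, and O3 carries a methyl group. The four reacting atoms are linked in the order C7, C2, C4, O3, with C7 and O3 at the two ends of the chain. The step joins those ends: C7-O3 forms. C7-C2 breaks, and O3-C4 breaks. C7, C2, C4 and O3 make up a ring of four atoms at the saddle point. Two molecules result. In one, C2-C4 rises to a double bond, with C2 bearing the methylamino group and C4 two hydrogens; in the other, C7 bears the methoxy oxygen beside its imine nitrogen and hydrogen. Electronic energies in the gas phase, barriers from the minimum at the reactant end of the path; both levels on geometries from B3LYP-D3(BJ)/def2-SVP. From B3LYP-D3(BJ)/def2-SVP to ωB97M-V/def2-TZVP this step's barrier goes from 77.2 kcal/mol to 80.2 kcal/mol: by +3.0 kcal/mol. Its class, 343 steps computed alike, has a median of +3.6 kcal/mol for that change, with eight of ten from +0.9 kcal/mol to +6.6 kcal/mol: this step lies inside that span. What carries over to a next step computed alike is the barrier at B3LYP-D3(BJ)/def2-SVP plus the class's median, with an allowance of 3.0 kcal/mol, as an estimate of the barrier at ωB97M-V/def2-TZVP: eight of ten or more of the counted steps lay inside. This step's own barriers, 77.2 kcal/mol at B3LYP-D3(BJ)/def2-SVP and 80.2 kcal/mol at ωB97M-V/def2-TZVP, differ by 3.0 kcal/mol; with the median added the sum reads 80.8 kcal/mol and misses by 0.6 kcal/mol: within the allowance. This step is itself among the 343 steps counted.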